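Which bonds change in the step `C[C:2](N)=[O:3].[H]/[N:5]=[CH:4]\N>>C[C:2]1(N)[O:3][CH:4](N)[NH:5]1`, and how high is its barrier? The steps classed with this one are steps that start from two molecules, taken from a public data set and computed anew; they share one pattern of bonds with it: a carbon-nitrogen bond forms, a carbon-oxygen bond forms, a carbon-nitrogen double bond becomes a single bond and a carbon-oxygen double bond becomes a single bond. The sorting looks at the changing bonds and at which of them share an atom, at nothing beyond in the molecules; the members hold up to 9 non-hydrogen atoms.

In acetamide, C2 carries a methyl group and an amino group and is double-bonded to O3. In formamidine, C4 carries a hydrogen and an amino group and is double-bonded to N5, which bears one hydrogen. The step joins the two molecules at both of these double bonds. C2-N5 forms between the carbonyl carbon of acetamide and the nitrogen of formamidine, and O3-C4 forms between the carbonyl oxygen and the carbon of formamidine. C2-O3 drops to a single bond, and C4-N5 drops to a single bond. Each of the two new bonds ends on a carbon that carries an amino group. C2, O3, C4 and N5 are the reacting atoms, and at the saddle point they form a ring of four atoms.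

The product is drawn with a four-membered ring of two carbons, one oxygen and one nitrogen. Within it, C2 and C4 are saturated ring carbons, O3 is a ring oxygen bonded to both of them, and N5 is a ring nitrogen bearing one hydrogen.

Electronic energies in the gas phase, barriers from the separated molecules; both levels on geometries from B3LYP-D3(BJ)/def2-SVP. Between B3LYP/def2-SVP and B3LYP-D3(BJ)/def2-SVP this step's barrier moves by -4.6 kcal/mol: from 42.2 kcal/mol to 37.6 kcal/mol. Its class, 88 steps computed alike, has a median of -4.7 kcal/mol for that change, with eight of ten from -5.9 kcal/mol to -3.9 kcal/mol: this step lies inside that span. The barrier at B3LYP-D3(BJ)/def2-SVP of a next step computed alike is estimated by its barrier at B3LYP/def2-SVP with the class's median added, give or take 1.2 kcal/mol: the sum lay that near in eight of ten or more of the steps counted. Taken as it is, this step's barrier at B3LYP/def2-SVP misses the one at B3LYP-D3(BJ)/def2-SVP by 4.6 kcal/mol; with the median added the sum reads 37.5 kcal/mol and misses by 0.1 kcal/mol: within the allowance. The 88 steps counted include this step.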